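`C[Si](C)(C)C/[CH:4]=[CH:9]/[CH2:2][O:3][C:1]#[N:7]`

N7-C4 has to be made and O3-C2 has to be broken in `C[Si](C)(C)C/[CH:4]=[CH:9]/[CH2:2][O:3][C:1]#[N:7]>>C[Si](C)(C)C[C@@H:4]([CH:9]=[CH2:2])[N:7]=[C:1]=[O:3]`. The step drawn here, read from left to right, is a [3,3]-sigmatropic rearrangement of an allylic cyanate or thiocyanate to an isocyanate or isothiocyanate. The reactant, `C[Si](C)(C)C/[CH:4]=[CH:9]/[CH2:2][O:3][C:1]#[N:7]`, is a single open-chain molecule with no ring as drawn. Its cyano group, with C1 triple-bonded to N7, is attached to O3, and O3 is bonded to the methylene carbon C2. C2 is bonded to C9, and C9 is joined to C4 by a double bond drawn trans. C9 and C4 each carry one hydrogen. C4 also carries a trimethylsilylmethyl group, a methylene carbon bearing a silicon atom with three methyl groups. No bond of that group changes between the two structures. N7-C4 forms between the nitrogen of the cyano group and the alkene carbon bearing the trimethylsilylmethyl group. O3-C2 breaks, so the oxygen parts from the methylene end of the chain. Four further bonds change their order. C1-O3 rises to a double bond, and C2-C9 rises to a double bond. C9-C4 drops to a single bond. N7-C1, a triple bond in the reactant, is a double bond in the product. At the saddle point the reacting atoms N7, C1, O3, C2, C9 and C4 form a ring of six atoms. The product, `[CH2:2]=[CH:9][C@H:4](C[Si](C)(C)C)[N:7]=[C:1]=[O:3]`, has an isocyanate group on N7 and a terminal vinyl group made up of C9 and C2. C4 is now a stereocentre, drawn as one configuration, and bears hydrogen, N7, C9 and the trimethylsilylmethyl group. Both barriers are electronic energies in the gas phase, counted from the reactant at its lowest located minimum, on geometries from B3LYP-D3(BJ)/def2-SVP. This step's barrier is 14.6 kcal/mol at B3LYP-D3(BJ)/def2-SVP and 11.2 kcal/mol at B3LYP-D3(BJ)/def2-TZVP: it moves by -3.4 kcal/mol. Its class, 165 steps computed alike, has a median of -2.1 kcal/mol for that change, with eight of ten from -2.6 kcal/mol to -0.8 kcal/mol: this step lies under the lower end of that span. A next step of this class computed alike: its barrier at B3LYP-D3(BJ)/def2-SVP plus the class's median, give or take 1.3 kcal/mol, is what to expect at B3LYP-D3(BJ)/def2-TZVP: it held in eight of ten or more of these steps. This step's own sum, 12.5 kcal/mol, misses its barrier at B3LYP-D3(BJ)/def2-TZVP by 1.3 kcal/mol: within the allowance; the allowance is the longer of the span's two sides, so a step beyond the span's nearer end can still lie within the allowance; without the median added the miss is 3.4 kcal/mol; this step is itself among the 165 steps counted.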